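What did the forecaster have in hand? Only the drawn structures, the list of changing bonds and the name of the method; no energy, no distance, no bond order was available to it. The reactant is `N/C=C(\O)CO`, with labels `OC/[C:9](O)=[CH:3]/[NH2:5]`. C3 carries H3 and the amino nitrogen N5, and C9 next to it carries a hydroxyl group and a hydroxymethyl group. In the product `OC[CH:9](O)[C-:3]=[NH2+:5]` the former H3 stands on C9. C3-H3 breaks and C9-H3 forms, and the reacting atoms C3, H3 and C9 make a ring of three atoms at the saddle point.

How did the reasoning go from there? The forecaster pictured H3 bridging the two carbon atoms on its way across. It reasoned that such a bridged shift would be costly in itself, since the hydrogen would have to pass through the pi system while the skeleton rehybridises. The forecaster judged the product to be a divalent carbon supported by the nitrogen lone pair, and it thought that giving up the conjugated double bond for it should cost much energy. The forecaster inferred that this cost and the cost of the shift itself would stack into a very high barrier. From the same energy argument it expected a transition state like the product, with H3 expected to be largely detached from C3 and closer to C9.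

What has to be known before anything else? Where the hydrogen sits. At the start the optimised structure has a C3-H3 distance of 1.09 Å at the reactant end of the path. At the saddle point the breaking bond shows a C3-H3 distance of 1.33 Å at the transition state. On this bond, the forecast of 1.40 Å for C3-H3 came out 0.07 Å too long, which counts as a hit. The other side of the bridge is the new bond, for which the calculation finds a C9-H3 distance of 1.37 Å. The forecast of 1.25 Å for C9-H3 came out 0.12 Å too short, which counts as a hit. Is this really one saddle point of a hydrogen motion? The structure has a single imaginary frequency of 1255i cm-1, and the path has a single stage.

Distances say where the atom is; how much bonding has changed needs another quantity. A convention is needed for that: by bond order is meant the Wiberg bond order in the IAO basis, by charge the IAO charge, at B3LYP-D3(BJ)/def2-SVP. With it, C3-H3 stands at 53% of its change in bond order at the transition state, and C9-H3 stands at 46% of its change in bond order. Averaged, the two forming and breaking bonds have made 50% of their change in bond order on average. As to the place of the saddle point on the path, the blind forecast that the transition state would be late does not hold: the saddle point is central.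

How high is the climb? The terms come before the number: the level is ωB97M-V/def2-TZVP//B3LYP-D3(BJ)/def2-SVP in the gas phase and the energies are given in electronic energy, unless something else is named; a barrier is counted from the minimum at the reactant end of the path. The end of the path is reached with a reaction energy in electronic energy between the minima at the two ends of the path at ωB97M-V/def2-TZVP//B3LYP-D3(BJ)/def2-SVP in the gas phase that comes to 29.7 kcal/mol. The shift of H3 itself has a 53.7 kcal/mol barrier in electronic energy above the minimum at the reactant end of the path at ωB97M-V/def2-TZVP//B3LYP-D3(BJ)/def2-SVP in the gas phase. For the height, the blind forecast of 76.0 kcal/mol for the barrier in electronic energy above the minimum at the reactant end of the path at ωB97M-V/def2-TZVP//B3LYP-D3(BJ)/def2-SVP in the gas phase came out 22.3 kcal/mol too high.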